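The question: which bonds break on each of the two ways in which the bicycle `Fc1cc(F)cc([C@@:6]23[CH:9]=[CH:5][C@@H:4](O2)[C:8](C(F)(F)F)=[C:2]3C(F)(F)F)c1` can lose a two-carbon bridge, and what barrier does each way have?

Start at the bridgeheads. C6 carries the difluorophenyl ring, C4 carries a hydrogen, and an oxygen bridge joins the two. C2 and C8 form one two-carbon bridge, a double bond with a trifluoromethyl group on each carbon; C2 is bonded to C6, and C8 to C4. C9 and C5 form the other bridge, a double bond with a hydrogen on each carbon; C9 is bonded to C6, and C5 to C4. The bridge with the two trifluoromethyl groups is the more substituted bridge, and the bare one is the less substituted bridge.

Losing the former breaks C6-C2 and C4-C8, and the products are `Fc1cc(F)cc(-[c:6]2[cH:9][cH:5][cH:4]o2)c1` and `FC(F)(F)C#CC(F)(F)F`. Losing the latter breaks C6-C9 and C4-C5, and the products are `Fc1cc(F)cc(-c2occ(C(F)(F)F)c2C(F)(F)F)c1` and `C#C`. In each case the oxygen ends up in a newly aromatic five-membered ring, a furan.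

The forecaster reasoned that the trifluoromethyl groups would decide between the two. It reasoned that these groups would polarize C4-C8 and C6-C2 away from the bridgeheads. The forecaster thought that the departing alkyne would accommodate its electron-poor character well. It judged that the oxygen bridge and the aryl group would stabilize positive character at the bridgeheads. The forecaster thought that C4-C5 and C6-C9 would be ordinary unpolarized bonds. It expected that the bare bridge would be a reluctant partner with a more demanding transition state. It reasoned as well that two trifluoromethyl groups on the furan would reduce the payoff of forming that furan. The forecaster expected that the loss of the more substituted bridge would have the lower barrier, and it guessed a size for the gap between the two.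

Energies are given in electronic energy at ωB97M-V/def2-TZVP//B3LYP-D3(BJ)/def2-SVP in the gas phase, unless something else is named, and a barrier is counted from the reactant at its lowest located minimum. For the two barriers, the blind forecast that the loss of more substituted bridge path would have the lower barrier holds: the barrier in electronic energy above the reactant at its lowest located minimum at ωB97M-V/def2-TZVP//B3LYP-D3(BJ)/def2-SVP in the gas phase on the loss of more substituted bridge path, 35.9 kcal/mol, is lower than that on the loss of less substituted bridge path, 40.0 kcal/mol. The blind forecast of 6.0 kcal/mol for the gap by which the loss of more substituted bridge path would lie below the other, both barriers taken in electronic energy above the reactant at its lowest located minimum at ωB97M-V/def2-TZVP//B3LYP-D3(BJ)/def2-SVP in the gas phase, came out 1.9 kcal/mol too large, which counts as a hit.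

The two saddle points come next, one bridge at a time. Bond orders are Wiberg bond orders in the IAO basis, at B3LYP-D3(BJ)/def2-SVP. The optimised saddle point for the departure of C2 and C8 has lengths of 2.35 Å for C6-C2 and 2.02 Å for C4-C8 at the transition state of the loss of more substituted bridge path. In bond order, C6-C2 has made 70% of its change in bond order, and C4-C8 has made 55% of its change in bond order. The saddle point for the departure of C9 and C5 has lengths of 2.20 Å for C6-C9 and 2.06 Å for C4-C5 at the transition state of the loss of less substituted bridge path. Here C6-C9 has made 62% of its change in bond order, and C4-C5 has made 55% of its change in bond order.

The barrier in electronic energy above the reactant at its lowest located minimum at ωB97M-V/def2-TZVP//B3LYP-D3(BJ)/def2-SVP in the gas phase of the loss of less substituted bridge path lies 4.1 kcal/mol above that of the loss of more substituted bridge path. On these numbers, the loss of more substituted bridge path is favoured over the loss of less substituted bridge path, of the paths computed.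

The two saddle points also sit at different places along their paths: the transition state of the loss of more substituted bridge path is late, while the transition state of the loss of less substituted bridge path is central. Turning from saddle points to products, the reaction energy in electronic energy between the separate, relaxed molecules of the two sides at ωB97M-V/def2-TZVP//B3LYP-D3(BJ)/def2-SVP in the gas phase on the loss of more substituted bridge path, 23.2 kcal/mol, is higher than that on the loss of less substituted bridge path, 15.1 kcal/mol.

How do the two barriers stand at the level of the geometries? The barrier in electronic energy above the reactant at its lowest located minimum at B3LYP-D3(BJ)/def2-SVP in the gas phase on the loss of more substituted bridge path, 28.8 kcal/mol, is lower than that on the loss of less substituted bridge path, 34.2 kcal/mol.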